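Look for the bonds that have to be made and broken between the labelled atoms in this reaction: `[F:6][C:1][F:9].CC(C)C(C)(C)[C:2]#[CH:8]>>CC(C)C(C)(C)[C:2]1=[CH:8][C@@:1]1([F:6])[F:9]`.

The step drawn here, read from left to right, is an addition of a singlet carbene to an alkyne (a cyclopropene forms).

What do you have on the left? The carbene is `[F:6][C:1][F:9]`: one carbon, C1, with two fluorine atoms on it, F6 and F9, and no further substituent. Its partner is `CC(C)C(C)(C)[C:2]#[CH:8]`, an alkyne with a triple bond between C2 and C8. What sits at those two carbons? C8 is the terminal carbon and carries one hydrogen. C2 carries the whole alkyl group. Read that group outward from C2: the atom attached to C2 is a quaternary carbon with two methyl groups and an isopropyl group on it. Is any formal charge drawn? You find none on any atom of the three structures.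

Now the bonds. Which ones are made? Two bonds form, C1-C8 and C1-C2, so the carbene carbon is joined to both alkyne carbons. Which one is broken? As drawn, no bond breaks outright: C2 and C8 stay linked, and C8-C2 drops to a double bond.

And what is new on the right, in `CC(C)C(C)(C)[C:2]1=[CH:8][C@@:1]1([F:6])[F:9]`? You see a three-membered ring of C1, C2 and C8, with the double bond inside it. C1 now has four neighbours, the two fluorine atoms and the two ring carbons, while C8 bears its hydrogen and C2 the alkyl group.

Barriers from the separated molecules, in electronic energy, in the gas phase, on geometries optimised at B3LYP-D3(BJ)/def2-SVP. 10.0 kcal/mol at B3LYP/def2-SVP, 5.5 kcal/mol at B3LYP-D3(BJ)/def2-SVP: this step's barrier moves by -4.5 kcal/mol between the two. In its class, 46 steps computed alike, the same change comes to -4.8 kcal/mol in the median and to between -5.2 kcal/mol and -3.8 kcal/mol in eight of ten: this step lies inside that span. A next step of this class computed alike: its barrier at B3LYP/def2-SVP plus the class's median, give or take 1.0 kcal/mol, is what to expect at B3LYP-D3(BJ)/def2-SVP: it held in eight of ten or more of these steps. For this step the sum is 5.2 kcal/mol and the barrier at B3LYP-D3(BJ)/def2-SVP 5.5 kcal/mol: 0.3 kcal/mol apart, within the allowance; without the median added the miss is 4.5 kcal/mol; this step is itself among the 46 steps counted.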